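`CC(C)CC(C)(C)[S@H+:3][SiH2-:8]>>CC(C)CC(C)(C)[S:3][SiH3:8]`

`CC(C)(c1ccc(Br)cc1)[S@H+:3][SiH2-:8]>>CC(C)(c1ccc(Br)cc1)[S:3][SiH3:8]`

Taken from left to right as drawn, each of the two reactions is a shift of a hydrogen from sulfur to silicon in the Lewis adduct of a silylene with a single thiol molecule, the second half of the insertion into the S-H bond, computed in the gas phase.

The business end is the same in both reactions: a sulfur, S3, bonded to a silicon, Si8, and to a carbon that carries two methyl groups. On the left-hand side of the isobutyl member and of the 4-bromophenyl member stands a charge-separated adduct, with a formal plus charge on S3 and a formal minus charge on Si8. There, S3 holds the hydrogen H3, and Si8 holds two hydrogens of its own. On the right-hand side stands a neutral molecule, with a plain two-bonded sulfur and a silicon carrying three hydrogens, H3 among them. The right-hand side has the Si8-H3 bond, which the left-hand side lacks, and the S3-H3 bond is gone. One group differs between the two members. The carbon attached to S3 bears an isobutyl group in the isobutyl member, joined through its methylene carbon. In the 4-bromophenyl member the same carbon bears a 4-bromophenyl group, joined through a ring carbon, with the bromine on the ring carbon opposite. On the left-hand side and on the right-hand side alike, the changed group stands one carbon away from S3.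

The same structures, optimised at B3LYP-D3(BJ)/def2-SVP, are used for both kinds of energy, and the harmonic frequencies come from that level; the reaction energies compared come from the single level B3LYP-D3(BJ)/def2-SVP, for the gas phase; lower means more negative or less positive, and a lower member is named only where the two differ by more than 1.0 kcal/mol; either member's reaction energy is a difference between the reactant and the product, each at its lowest located minimum: right-hand side less left-hand side; the conditions behind a free energy are an ideal gas at 1 atm for each molecule, and 298.15 K.

The isobutyl member's reaction energy in electronic energy amounts to -40.9 kcal/mol, the 4-bromophenyl member's to -42.7 kcal/mol: a difference of 1.8 kcal/mol, and the 4-bromophenyl member lies lower.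

In free energy the reaction energy of the isobutyl member is -40.4 kcal/mol and that of the 4-bromophenyl member -41.2 kcal/mol; with a difference of 0.8 kcal/mol no lower member is named.

On paper, the 4-bromophenyl member's reaction forwards and the isobutyl member's backwards add up to an exchange, whose energy is the 4-bromophenyl member's reaction energy less the isobutyl member's.

On going from electronic energy to free energy the reaction energy of the isobutyl member shifts by +0.5 kcal/mol, the one of the 4-bromophenyl member by +1.5 kcal/mol; with its sign, the difference is -1.8 kcal/mol before and -0.8 kcal/mol after the change, 1.0 kcal/mol apart.

The count for this class covers 123 pairs built from 117 reactions: the median shift of a reaction energy is 1.2 kcal/mol in size, the median change of a difference 0.6 kcal/mol; eight in ten differences change by 1.3 kcal/mol or less; for the 60 pairs that can be ranked in electronic energy, the ranking in free energy is the same in 30, reversed in none and too close to call in 30; the pairs counted for the class include this pair.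

For one more pair from the class, the difference in electronic energy is kept as the estimate in free energy, with 1.3 kcal/mol either way covering eight cases out of ten; the lower member stays the lower in 30 of 60 pairs that can be ranked; single reaction energies are shifted at least twice as much, 1.2 kcal/mol against 0.6 kcal/mol in the median; the accuracy of the harmonic treatment is not what these counts test.

This pair: a change of 1.0 kcal/mol in the difference, within the 1.3 kcal/mol that covers eight pairs in ten; in electronic energy the lower reaction energy belongs to the 4-bromophenyl member; in free energy the call is too close.

How often such an estimate holds was counted on some computed cases of the class; for further cases it may hold less often.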